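Which bonds have to be made and broken in `O=[C:2]1CC=C[CH2:5][NH:6]1>>[H]/[N:6]=[CH:5]/C=C\C[CH:2]=O`? The C2-H5 bond forms, the C5-H5 bond breaks, the C2-N6 bond breaks, and C5-N6 rises to a double bond. A class means here the same pattern of bonds that form, break or change their order, between the same elements; its members are steps of two public data sets, computed anew.

What is the reactant? It is a lactam, a cyclic amide with a six-membered ring of one nitrogen and five carbons. The ring also holds a carbon-carbon double bond.

What sits at the reacting atoms? C2 is the carbonyl carbon of the amide: it bears a doubly bonded oxygen and is joined to N6 and to a ring methylene group. N6 bears one hydrogen and stands between C2 and C5. C5 is a second ring methylene carbon: it bears H5 and one further hydrogen, and its remaining ring neighbour is a carbon of the carbon-carbon double bond. That double bond links C5's neighbour to the carbon next to the methylene group on C2.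

Where does H5 go? It passes from C5 to C2, the carbon on the far side of N6, in the same step in which C2-N6 breaks. At the saddle point the reacting atoms C2, N6, C5 and H5 form a ring of four atoms.

What is new in the product? The six-membered ring is gone, and an open chain stands in its place. C2 now bears the former H5 beside its oxygen, which makes it an aldehyde carbon. C5 keeps one hydrogen and carries a double bond to N6, an imine whose nitrogen keeps its own hydrogen.

Gas phase, electronic energies, barriers from the minimum at the reactant end of the path; the geometries come from B3LYP-D3(BJ)/def2-SVP.

This step's barrier reads 88.9 kcal/mol at B3LYP/def2-SVP and 88.3 kcal/mol at B3LYP-D3(BJ)/def2-SVP, a move by -0.6 kcal/mol. Of its class 86 steps are computed alike: for them that move has a median of -0.3 kcal/mol, and eight of ten lie between -0.7 kcal/mol and +0.2 kcal/mol: this step lies inside that span. Between B3LYP/def2-SVP and B3LYP-D3(BJ)/def2-SVP the class's median move is small, -0.3 kcal/mol: on a next step of this class computed alike it is the allowance that counts: 0.5 kcal/mol around the barrier at B3LYP/def2-SVP with the median added, as in eight of ten or more of these steps. For this step the sum is 88.6 kcal/mol and the barrier at B3LYP-D3(BJ)/def2-SVP 88.3 kcal/mol: 0.3 kcal/mol apart, within the allowance; with nothing added the two barriers lie 0.6 kcal/mol apart; this step is itself among the 86 steps counted.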